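Groups first, in `C=[C:5]1[O:3][C:1](=O)[C@@:2]1(C)c1ccncc1>>C=[C:5]=[C:2](C)c1ccncc1.O=[C:1]=[O:3]`: C2 carries a methyl group and a pyridyl ring, and it is bonded to C1, the carbonyl carbon. C1 also carries O3, so it has two oxygens on it. C5 carries the exocyclic methylene and is bonded to both O3 and C2. The reactant's ring has four atoms.

The step drawn here, read from left to right, is a loss of carbon dioxide from a 4-alkylidene beta-lactone to an allene.

Reading the drawing: C2-C1 and O3-C5 break, C2-C5 rises to a double bond, and C1-O3 rises to a double bond.

Now what one would expect from the structures alone. The forecaster reasoned that the ring would open through a single transition state with no intermediate. It argued that C2-C1 should loosen first, because the pyridyl ring at C2 should delocalize the developing charge or radical character, and the two oxygens at C1 should share the electrons. Breaking O3-C5 first would place the deficit on a vinylic carbon, and that should be poorly tolerated. The forecaster pictured C2-C1 substantially broken and O3-C5 largely intact at the saddle point. It concluded that the transition state would sit midway along the reaction coordinate. On the height, the forecaster reasoned that two bonds would have to break and that the allene would be a less stabilized pi system. The methyl and aryl groups at C2 and the exocyclic alkene should lower the cost.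

Now the path itself. For the numbers from here on, unless something else is named, an energy here is an electronic energy at B3LYP-D3(BJ)/def2-SVP in the gas phase, and a barrier is counted from the minimum at the reactant end of the path. Bond orders are Wiberg bond orders in the IAO basis.

The two ring bonds to watch are C2-C1 and O3-C5: at 2% of the stretch of the path in which the bonds change the electronic energy at B3LYP-D3(BJ)/def2-SVP in the gas phase is 8.3 kcal/mol above the minimum at the reactant end of the path, with C2-C1 at 1.55 Å (bond order 0.87), O3-C5 at 1.52 Å (0.90).

Where does the transition state lie? The transition state comes at 59% of the stretch of the path in which the bonds change. The blind forecast that the transition state would be central does not hold: judged by how far the bond changes have come at the transition state, 61% on average (under 40% early, over 60% late), the transition state is late; the per cent of the stretch says where it lies on the way, which is another measure.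

Do C2-C1 and O3-C5 change together or one after the other? The blind forecast that C2-C1 would change before O3-C5 along the path has the numbers leaning against it: they put O3-C5 ahead, though not by enough on every measure for a firm call. For the record of each bond, O3-C5 is half changed at 45% of the stretch of the path in which the bonds change, and C2-C1 is half changed at 60% of that stretch. O3-C5 is thus already more than half changed at the saddle point, not largely intact as the forecaster pictured.

On the shape of the path, the blind forecast that the path would run in one stage holds: the path runs in one stage.

Computed, the climb comes out as a barrier of 49.9 kcal/mol in electronic energy above the minimum at the reactant end of the path at ωB97M-V/def2-TZVP//B3LYP-D3(BJ)/def2-SVP in the gas phase. Beside it stands a barrier of 46.2 kcal/mol in electronic energy above the minimum at the reactant end of the path at B3LYP-D3(BJ)/def2-SVP in the gas phase. The blind forecast of 38.0 kcal/mol for the barrier in electronic energy above the minimum at the reactant end of the path at B3LYP-D3(BJ)/def2-SVP in the gas phase came out 8.2 kcal/mol too low.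

Next stop, C2-C1 and O3-C5 once more: at 97% of the stretch of the path in which the bonds change the electronic energy at B3LYP-D3(BJ)/def2-SVP in the gas phase is 20.9 kcal/mol above the minimum at the reactant end of the path, with C2-C1 at 2.22 Å (bond order 0.09), O3-C5 at 2.30 Å (0.02). At 97% of that stretch the path is not yet at its end: the energy there lies 29.5 kcal/mol above the minimum at the product end of the path. The calculation gives a -8.6 kcal/mol reaction energy in electronic energy between the minima at the two ends of the path at B3LYP-D3(BJ)/def2-SVP in the gas phase.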